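What does this step do to its atoms, and how far apart do the two barrier values of its one saddle point lie? Look at the drawing: `CC1(C#N)CC[C:6](=[O+:7][O-:1])[CH2:8]C1>>C[C@@]1(C#N)CC[C:6]([O:7][OH:1])=[CH:8]C1`. On the left, C6 is a ring carbon with a double bond to O7; O7 has a formal plus charge and carries O1, which has a formal minus charge. C8 stands next to C6 in the ring, a methylene carbon with H8 and a second hydrogen on it. The other ring neighbour of C6 is a methylene carbon too. The ring of the reactant has six carbons, and a methyl group and a cyano group share the ring carbon across from the carbonyl oxide. As drawn, from left to right, this step is a 1,4-shift of a hydrogen from the syn alkyl group of a carbonyl oxide to its end oxygen. Now the bonds. The H8-C8 bond breaks and the H8-O1 bond forms. C8-C6 rises to a double bond, and C6-O7 drops to a single bond. The product `C[C@]1(C#N)C[CH:8]=[C:6]([O:7][OH:1])CC1` is a ring alkene with a hydroperoxide group on C6, the former H8 now on O1, one hydrogen left on C8, and both formal charges gone. In this class one molecule passes through the saddle point; its barriers here are measured from the reactant at its lowest located minimum, at B3LYP-D3(BJ)/def2-SVP, on that level's own geometries and harmonic frequencies, the gas ideal at 1 atm, 298.15 K. From electronic to Gibbs free energy a barrier adds three changes: zero-point energy, thermal enthalpy, and entropy times minus the temperature. A correction of -2.1 kcal/mol leads from this step's barrier of 15.1 kcal/mol in electronic energy to 13.0 kcal/mol in free energy. Four in five corrections among 63 counted steps of this class fall between -3.4 kcal/mol and -2.0 kcal/mol; the median is -2.4 kcal/mol; the step told here lies inside that range. The rule to carry over: electronic barrier less 2.4 kcal/mol gives the barrier in free energy, within 1.0 kcal/mol for at least four in five counted steps. Tried on this step: 15.1 kcal/mol with 2.4 kcal/mol taken off comes to 12.7 kcal/mol; the calculation gives 13.0 kcal/mol: 0.3 kcal/mol off, inside the margin.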